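Here is the coupling step, drawn from start to end: `[Pd+:1](<-[P:6](C)(C)c1ccccc1)(<-[OH:3][B-:2]([c:5]1ccc(cc1)F)(O)O)[c:4]1c(C(=O)c2c(F)cc(cc2F)OC)nc(Nc2ccc(C#N)cc2)nc1>>[Pd:1](<-[P:6](c1ccccc1)(C)C)([c:4]1c(C(=O)c2c(F)cc(OC)cc2F)nc(nc1)Nc1ccc(cc1)C#N)(<-[OH:3][B:2](O)O)[c:5]1ccc(cc1)F`. Both energies and geometries stem from OrbMol v2, which is a neural network potential. Take the start and begin at the far tip, the methoxy group on the aryl ring of the ketone. That ring carries a fluorine on each carbon beside the ketone link, and the carbonyl leads onto a pyrimidine. The carbon between the pyrimidine nitrogens holds an amino bridge, which runs out to a benzonitrile ring. Beside the ketone-bearing carbon stands C4, the ring carbon attached to Pd1.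

Palladium carries a positive charge here and has C4 as its carbon ligand. P6 gives both its electrons to the metal. P6 belongs to dimethylphenylphosphine. O3 also gives both electrons to Pd1, and it is a hydroxyl on B2. Boron carries a negative charge and holds O3, further hydroxyl groups and C5 of a fluorophenyl ring. The drawing shows a transmetalation from a bound boronate. The group on the move is that fluorophenyl ring. The bond Pd1-C5 is completed, and C5-B2 is lost. In the drawn end, O3 stays on the metal as a hydroxyl of neutral boric acid. At the start C5 is bound to B2 and already reaches the fourth site on Pd1.

The drawing leaves the shape open. Where does the travelling carbon stand against the other ligands? At the saddle point C5 stands opposite P6, and O3 opposite C4. At the transition state the angle P6-Pd1-C5 is 176°, in the second minimum 177°. How far has the transfer gone at each point? In the first minimum Pd1-C5 is 2.34 Å, at the transition state 2.14 Å, in the second minimum 2.06 Å. C5-B2 is 1.65 Å in the first minimum and 1.98 Å in the transition structure. What happens on the oxygen side? B2-O3 moves from 1.57 Å through 1.49 Å in the transition structure to 1.40 Å. The angle C5-Pd1-O3 moves from 67° through 76° at the saddle to 91°. Do the remaining ligands stay put? Pd1-C4 goes from 1.99 Å in the first minimum to 1.99 Å in the transition state and to 1.98 Å in the second minimum. Pd1-P6 moves from 2.24 Å through 2.30 Å in the transition structure to 2.36 Å.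

The potential imitates ωB97M-V/def2-TZVPD. What does the step cost? Gas-phase electronic energy is meant, measured from the starting form, unless said otherwise. The forward direction has a barrier of 8.9 kcal/mol in electronic energy, alongside a barrier of 9.0 kcal/mol in free energy at 298 K, low modes after Grimme. One starting conformer stands behind the barrier. The end form faces a barrier of 19.8 kcal/mol in electronic energy for the way back. The end lies 10.9 kcal/mol below the start in electronic energy, and in free energy at 298 K, the end minus the start is -11.1 kcal/mol. Only this step of the coupling was computed, starting from the bound boronate.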